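How high is the climb for this step, and what does its transition state look like: `C/[C:1](C1OCCO1)=[S+:3]\[O-:6].O=C[CH:9]=[CH2:8]>>C[C@:1]1(C2OCCO2)[S:3][O:6][C@H:9](C=O)[CH2:8]1`?

The forecaster reasoned that the methyl and dioxolane groups on C1 should push electron density toward that carbon and make it the nucleophilic end of the unit, a premise that is mistaken at least for the dioxolane group, which is bound through its acetal carbon and withdraws inductively. That was the starting point, and everything else it argued grew from the polarity of the two molecules.

As drawn, from left to right, this step is a 1,3-dipolar cycloaddition of a sulfine (a thiocarbonyl oxide) to an alkene.

Let us read the drawing slowly, since the drawing is all the forecaster had to work from. Partner A is `C/[C:1](=[S+:3]\[O-:6])C1OCCO1`, which bears C1, S3 and O6, and partner B is `[CH2:8]=[CH:9]C=O`, which bears C8 and C9. C1 carries a methyl group and a dioxolane ring and is double-bonded to S3, and S3 carries O6. In the other molecule C8 is the terminal methylene, double-bonded to C9, and C9 carries the aldehyde group. Two bonds form, C1-C8 and O6-C9. C1-S3 drops to a single bond, and C8-C9 drops to a single bond. C1, S3, O6, C9 and C8 then make up a ring of five atoms. The product is `C[C@@]1(C2OCCO2)C[C@@H](C=O)OS1`.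

Now back to the reasoning from the structures. The forecaster reasoned that conjugation with the carbonyl should make C8 the electrophilic position. It expected C1-C8 to be the more advanced of the two new bonds at the transition state. From its starting premise, the forecaster reasoned that the oxygen end should be the weaker nucleophile toward C9, and it thought that C9, next to the aldehyde group, should be the harder centre to reach. O6-C9 would then lag and stay the longer of the two. The forecaster guessed a length for each bond from this contrast.

The height of the barrier needed a separate judgement. The forecaster reasoned that the sulfine should be a modest dipole and that the other molecule should be an activated but unexceptional partner. It expected the dioxolane group on C1 to add some cost. The forecaster concluded with one figure for the climb from the separated molecules. The forecaster reasoned that one bond moderately formed and the other still long should place the transition state near neither end, and it judged the transition state central.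

Now we turn to the calculation and take one quantity at a time, beginning with the two new bonds. Start with the bond between the two carbons, where the calculation has C1-C8 measuring 2.08 Å at the transition state. The forecast of 2.15 Å for C1-C8 is 0.07 Å longer than the calculated value and counts as a hit. The bond from oxygen to carbon shows O6-C9 measuring 2.35 Å. The forecast of 2.45 Å for O6-C9 is 0.10 Å longer than the calculated value and counts as a hit. For comparison, the ring of the product has C1-C8 measuring 1.54 Å at the product end of the path and O6-C9 measuring 1.43 Å.

Bond orders give a second view of the same atoms. The bond orders are of Wiberg's kind, in the IAO basis and the charges are IAO charges, at B3LYP-D3(BJ)/def2-SVP. In those terms the new bonds show C1-C8 with a bond order of 0.47 at the transition state and O6-C9 with a bond order of 0.26. C1-C8 stands at 47% of its change in bond order, and O6-C9 stands at 27% of its change in bond order. On average the two forming bonds stand at 37% of their change in bond order. The calculation also assigns a synchronicity of 0.72 at the transition state. Among the bonds already present in the reactants, the optimised structure has C1-S3 with a bond order of 1.20 at the transition state, C8-C9 with a bond order of 1.45 and S3-O6 with a bond order of 1.19.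

So where on the path does this structure stand? The blind forecast that the transition state would be central does not hold: this is an early transition state. Along the path the bonds change in one stage.

That leaves the cost of the climb. Energies are given in electronic energy at ωB97X-D/def2-TZVP//B3LYP-D3(BJ)/def2-SVP in the gas phase, unless something else is named, and a barrier is counted from the separated molecules. The frontier orbitals of the two molecules are a good place to begin, and one pairing uses the HOMO of partner A at -6.6 eV at B3LYP-D3(BJ)/def2-SVP and the LUMO of partner B at -2.1 eV at B3LYP-D3(BJ)/def2-SVP. The opposite pairing uses the HOMO of partner B at -7.2 eV at B3LYP-D3(BJ)/def2-SVP and the LUMO of partner A at -2.0 eV at B3LYP-D3(BJ)/def2-SVP. The gap from the HOMO of partner A to the LUMO of partner B at B3LYP-D3(BJ)/def2-SVP, 4.5 eV, is smaller than the gap from the HOMO of partner B to the LUMO of partner A at B3LYP-D3(BJ)/def2-SVP, 5.2 eV.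

Next is the price of distortion set against the interaction of the partners. The 18.5 kcal/mol of electronic energy to distort partner A, the 8.8 kcal/mol of electronic energy to distort partner B and the electronic interaction energy of -18.8 kcal/mol between them add up to the barrier of 8.5 kcal/mol in electronic energy above the separated molecules at B3LYP-D3(BJ)/def2-SVP in the gas phase.

Across the whole step the calculation arrives at a reaction energy in electronic energy between the separate, relaxed molecules of the two sides at ωB97X-D/def2-TZVP//B3LYP-D3(BJ)/def2-SVP in the gas phase that comes to -30.3 kcal/mol.

Last comes the barrier itself, level by level. With the saddle point and the minima on both sides kept as optimised at B3LYP-D3(BJ)/def2-SVP, the barrier in electronic energy above the separated molecules in the gas phase comes to 8.5 kcal/mol at B3LYP-D3(BJ)/def2-SVP, 9.2 kcal/mol at B3LYP-D3(BJ)/6-31G(d), 18.0 kcal/mol at B3LYP-D3(BJ)/def2-TZVP, 13.8 kcal/mol at ωB97X-D/def2-SVP and 23.2 kcal/mol at ωB97X-D/def2-TZVP. The blind forecast of 17.0 kcal/mol for the barrier in electronic energy above the separated molecules at ωB97X-D/def2-TZVP//B3LYP-D3(BJ)/def2-SVP in the gas phase lies 6.2 kcal/mol under the calculated value.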